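Which bonds have to be made and broken in `CCC[C:4]#[N+:1][CH-:7]/[CH:5]=[CH:3]/C>>CCC[C:4]1=[N:1][CH:7]=[CH:5][C@H:3]1C`? One bond has to be made, C4-C3, and none is drawn as broken. The new bond closes a five-membered ring of C4, N1, C7, C5 and C3. In the same step, C4-N1 drops to a double bond, C5-C3 drops to a single bond and C7-C5 rises to a double bond. As drawn, from left to right, this step is a 1,5-electrocyclisation of a C-vinyl nitrile ylide.

What is a number for this step worth? The saddle point and the minima on both sides were optimised at B3LYP-D3(BJ)/def2-SVP, and each other level is a single point on those geometries. How high is the barrier at that level, what does each other level give, and what shift separates the two? Each figure needs its terms stated: the level is B3LYP-D3(BJ)/def2-SVP in the gas phase, the energies are given in electronic energy and a barrier is counted from the reactant at its lowest located minimum, unless something else is named.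

For the height, the calculation gives a barrier of 13.1 kcal/mol above the reactant at its lowest located minimum, in electronic energy at B3LYP-D3(BJ)/def2-SVP in the gas phase. And the whole step? It comes out with a reaction energy of -38.3 kcal/mol between the reactant and the product, each at its lowest located minimum, in electronic energy at B3LYP-D3(BJ)/def2-SVP in the gas phase.

What share of that height belongs to the dispersion term? At B3LYP-D3(BJ)/def2-SVP, in electronic energy, the D3(BJ) dispersion term lowers the barrier, counted from the reactant at its lowest located minimum, by 2.8 kcal/mol. Next in line stands a barrier of 15.9 kcal/mol above the reactant at its lowest located minimum, in electronic energy at B3LYP/def2-SVP//B3LYP-D3(BJ)/def2-SVP in the gas phase. Beside it comes a reaction energy of -34.8 kcal/mol between the reactant and the product, each at its lowest located minimum, in electronic energy at B3LYP/def2-SVP//B3LYP-D3(BJ)/def2-SVP in the gas phase.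

What happens on another basis set? The calculation has a barrier of 14.8 kcal/mol above the reactant at its lowest located minimum, in electronic energy at B3LYP/6-31G(d)//B3LYP-D3(BJ)/def2-SVP in the gas phase. The same structures carry a reaction energy of -37.0 kcal/mol between the reactant and the product, each at its lowest located minimum, in electronic energy at B3LYP/6-31G(d)//B3LYP-D3(BJ)/def2-SVP in the gas phase. With B3LYP-D3(BJ)/def2-SVP as the reference, B3LYP/6-31G(d)//B3LYP-D3(BJ)/def2-SVP gives a barrier, counted from the reactant at its lowest located minimum, that is 1.7 kcal/mol higher, in electronic energy in the gas phase.

Now the dispersion term returns on that basis set, and the computed figure is a barrier of 12.0 kcal/mol above the reactant at its lowest located minimum, in electronic energy at B3LYP-D3(BJ)/6-31G(d)//B3LYP-D3(BJ)/def2-SVP in the gas phase. For the whole step there is a reaction energy of -40.4 kcal/mol between the reactant and the product, each at its lowest located minimum, in electronic energy at B3LYP-D3(BJ)/6-31G(d)//B3LYP-D3(BJ)/def2-SVP in the gas phase. With B3LYP-D3(BJ)/def2-SVP as the reference, B3LYP-D3(BJ)/6-31G(d)//B3LYP-D3(BJ)/def2-SVP gives a barrier, counted from the reactant at its lowest located minimum, that is 1.1 kcal/mol lower, in electronic energy in the gas phase.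

Can a different functional on the original basis set stand up to the same questioning? It yields a barrier of 12.1 kcal/mol above the reactant at its lowest located minimum, in electronic energy at ωB97X-D/def2-SVP//B3LYP-D3(BJ)/def2-SVP in the gas phase. Its figure for the whole step is a reaction energy of -46.8 kcal/mol between the reactant and the product, each at its lowest located minimum, in electronic energy at ωB97X-D/def2-SVP//B3LYP-D3(BJ)/def2-SVP in the gas phase. With B3LYP-D3(BJ)/def2-SVP as the reference, ωB97X-D/def2-SVP//B3LYP-D3(BJ)/def2-SVP moves the barrier, counted from the reactant at its lowest located minimum, by no more than 1.0 kcal/mol, in electronic energy in the gas phase: the two values count as about the same.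

One question remains: what does that functional give on the last basis set? The answer is a barrier of 11.9 kcal/mol above the reactant at its lowest located minimum, in electronic energy at ωB97X-D/def2-TZVP//B3LYP-D3(BJ)/def2-SVP in the gas phase. The step there carries a reaction energy of -45.4 kcal/mol between the reactant and the product, each at its lowest located minimum, in electronic energy at ωB97X-D/def2-TZVP//B3LYP-D3(BJ)/def2-SVP in the gas phase. With B3LYP-D3(BJ)/def2-SVP as the reference, ωB97X-D/def2-TZVP//B3LYP-D3(BJ)/def2-SVP gives a barrier, counted from the reactant at its lowest located minimum, that is 1.2 kcal/mol lower, in electronic energy in the gas phase.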